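Let us read the board first. On the ring `O=c1o[cH:2][cH:8][cH:3][cH:7]1`, C2 carries the ring oxygen and C7 sits next to the carbonyl carbon, with C8 and C3 between them. On the alkene `Cl[CH:5]=[CH2:4]`, C5 carries the chlorine and C4 is the methylene end. We write the whole step out: `O=c1o[cH:2][cH:8][cH:3][cH:7]1.Cl[CH:5]=[CH2:4]>>O=C1O[C@H:2]2[CH:8]=[CH:3][C@@H:7]1[C@H:5](Cl)[CH2:4]2`. As drawn, from left to right, this step is a Diels-Alder reaction of a 2-pyrone with an alkene. Two bonds form, C2-C4 and C7-C5. C3-C8 rises to a double bond, while C8-C2 and C7-C3 drop to single bonds. C5-C4 drops to a single bond too.

The forecaster reasoned that the pyrone ring would have to give up a ring stabilisation on the way up. It argued that the chlorine would leave both frontier orbitals of the alkene weakly activated. The forecaster concluded that these two facts would push the barrier up. It reasoned that C4 would carry the larger orbital coefficient and that C2 would be activated by the ring oxygen. It expected C2-C4 to change before C7-C5. The forecaster judged that this unevenness would stay moderate and that the path should run in one stage. It pictured a central transition state with both forming bonds still long.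

Now we walk the path from the reactant end, and we fix what our numbers mean. What follows is electronic energy at B3LYP-D3(BJ)/def2-SVP in the gas phase, with each barrier counted from the complex of the two partners, wherever nothing else is named. The bond orders are of Wiberg's kind, in the IAO basis. We keep our eyes on C7-C5 and C2-C4 as we set off: 5% into the stretch of the path in which the bonds change, the electronic energy at B3LYP-D3(BJ)/def2-SVP in the gas phase stands at 10.5 kcal/mol above the complex of the two partners; C7-C5 is 2.70 Å long (bond order 0.05), C2-C4 is 2.52 Å long (0.08).

Where does the transition state lie? 45% of the stretch of the path in which the bonds change lies before the transition state. The blind forecast that the transition state would be central holds: the two forming bonds have made 40% of their change in bond order at the transition state, on average: by that measure (under 40% early, over 60% late) it is central; where it lies on the way, in per cent of the stretch, is another measure. As for the form of the path, the blind forecast that the path would run in one stage holds: the path runs in one stage.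

Do C2-C4 and C7-C5 change together or one after the other? The forecast that C2-C4 would change before C7-C5 along the path has the numbers leaning in its favour: they put C2-C4 ahead, though not by enough on every measure for a firm call.

How high is the climb to that saddle point? The calculation gives a 26.1 kcal/mol barrier at ωB97M-V/def2-TZVP//B3LYP-D3(BJ)/def2-SVP in the gas phase, in electronic energy, above the complex of the two partners. Along the path itself we have a 23.4 kcal/mol barrier at B3LYP-D3(BJ)/def2-SVP in the gas phase, in electronic energy, above the complex of the two partners. The blind forecast of 26.0 kcal/mol for the barrier in electronic energy above the complex of the two partners at B3LYP-D3(BJ)/def2-SVP in the gas phase lies 2.6 kcal/mol over the calculated value.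

Then we look again at the two new bonds, C7-C5 and C2-C4, on the far side of the saddle point: 73% into the stretch of the path in which the bonds change, the electronic energy at B3LYP-D3(BJ)/def2-SVP in the gas phase stands at 9.0 kcal/mol above the complex of the two partners; C7-C5 is 2.06 Å long (bond order 0.68), C2-C4 is 1.77 Å long (0.83). At 73% of that stretch the path is not yet at its end: the energy there lies 29.7 kcal/mol above the minimum at the product end of the path. The step has a reaction energy of -20.7 kcal/mol at B3LYP-D3(BJ)/def2-SVP in the gas phase, in electronic energy, between the minima at the two ends of the path.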